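`O=[c:6]1[o:7][c:4](-c2cccc(Oc3ccccc3)c2)[n:3][s:8]1>>O=[C:6]=[O:7].c1ccc(Oc2cccc([C:4]#[N+:3][S-:8])c2)cc1` is the phenoxy member and `CC(=O)c1cccc(-[c:4]2[n:3][s:8][c:6](=O)[o:7]2)c1>>CC(=O)c1cccc([C:4]#[N+:3][S-:8])c1.O=[C:6]=[O:7]` is the acetyl member. Each of the two reactions drawn here, read from left to right, is a loss of carbon dioxide from a 1,3,4-oxathiazol-2-one to a nitrile sulfide.

One group is swapped between the two structures, and everything else is the same: the benzene ring carries a phenoxy group in the phenoxy member and an acetyl group in the acetyl member. Phenoxy means an oxygen bonded to the benzene ring and to a phenyl ring. Acetyl means a ring-bound carbonyl carbon with a methyl group on it.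

Each reactant has a five-membered ring made of C4, N3, S8, C6 and O7, plus a benzene ring bonded to C4. C6 also has an exocyclic carbonyl oxygen. Both members break the same two ring bonds, C4-O7 and S8-C6. C6-O7 rises to a double bond. C4-N3 rises to a triple bond. The nitrogen-sulfur link stays in place.

The swapped group stands on the benzene ring, meta to the carbon bonded to C4, with one ring carbon between them. It is further off: it sits on neither a reacting atom nor a neighbour of one.

The products are carbon dioxide, built from C6, O7 and the carbonyl oxygen, and a nitrile sulfide with the aryl group on C4, a positive charge on N3 and a negative charge on S8.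

Which barrier is the lower is said only for gaps over 1.0 kcal/mol; both members' barriers are counted from the reactant at its lowest located minimum; the geometries come from B3LYP-D3(BJ)/def2-SVP for both levels; the barriers are told in electronic energy, in the gas phase. At B3LYP-D3(BJ)/def2-SVP, the phenoxy member has a barrier of 33.5 kcal/mol and the acetyl member one of 34.7 kcal/mol; the phenoxy member's is the lower by 1.2 kcal/mol. The barriers at ωB97M-V/def2-TZVP are 41.1 kcal/mol for the phenoxy member and 42.3 kcal/mol for the acetyl member: the two lie 1.2 kcal/mol apart, and the phenoxy member has the lower barrier. With the change of level the phenoxy member's barrier moves by +7.6 kcal/mol and the acetyl member's by +7.6 kcal/mol: taken as the acetyl member's barrier less the phenoxy member's, the gap is +1.2 kcal/mol before the change and after, no move to the tenth. Over 189 counted pairs, made of 157 reactions of this class, 7.5 kcal/mol is the median size of a barrier's move and 0.4 kcal/mol that of a gap's; eight of ten gaps move by 1.0 kcal/mol or less; counted over the 73 pairs whose gap is called at B3LYP-D3(BJ)/def2-SVP: the same order at ωB97M-V/def2-TZVP in 71, the other order in none, too close to call in 2; this pair is among those counted. Should a further pair of this class come up, the gap at ωB97M-V/def2-TZVP is usually found within 1.0 kcal/mol of the gap at B3LYP-D3(BJ)/def2-SVP; a barrier by itself moves by 7.5 kcal/mol in the median, at least twice as far as a gap (0.4 kcal/mol); none of these numbers says how accurate either level is. Here the gap moves by 0.0 kcal/mol and so lies within the 1.0 kcal/mol that eight of ten keep; the pair's order holds: the phenoxy member has the lower barrier at B3LYP-D3(BJ)/def2-SVP and at ωB97M-V/def2-TZVP.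

How often such an estimate holds was counted on some computed cases of the class; for further cases it may hold less often.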